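`[CH:1]#[N+:7][O-:3].c1coc([C:5]#[N:6])n1`

Five atoms make up the ring where the bonds change, C1, N7, O3, C5 and N6, and the whole step as drawn is `[CH:1]#[N+:7][O-:3].c1coc([C:5]#[N:6])n1>>c1coc(-[c:5]2[o:3][n:7][cH:1][n:6]2)n1`.

As drawn, from left to right, this step is a 1,3-dipolar cycloaddition of a nitrile oxide to a cyano group.

On the left, `[CH:1]#[N+:7][O-:3]` is the nitrile oxide. Its C1-N7 link is drawn triple, N7 carries the formal plus charge and O3 the formal minus, and the one substituent at C1 is a hydrogen. The partner, `[N:6]#[C:5]c1ncco1`, is an oxazole with the cyano group on the ring carbon between the ring oxygen and the ring nitrogen. C5 is the cyano carbon, N6 is the cyano nitrogen, and N6-C5 is drawn triple.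

On the right stands one molecule, `c1coc(-[c:5]2[n:6][cH:1][n:7][o:3]2)n1`: an oxazole joined through C5 to a new five-membered ring with one oxygen and two nitrogens, neutral as drawn, with no formal charges on any atom.

Two new bonds appear. C1-N6 forms, joining the carbon end of the nitrile oxide to the cyano nitrogen. O3-C5 forms, joining the oxygen end to the cyano carbon. N7, between those two ends, takes no new bond.

No pair of bonded atoms on the left ends up apart on the right. What is gone is the triple character: C1-N7 and N6-C5 are both triple on the left and both drawn double in the new ring.

Throughout this class two molecules become one; for both reaction energies the reactant side's energy is taken off the product side's: a difference between the separate, relaxed molecules of the two sides; energies, geometries and harmonic frequencies alike come from B3LYP-D3(BJ)/def2-SVP, gas phase. The correction of this step is +5.3 kcal/mol: its reaction energy is -57.0 kcal/mol in electronic energy and -51.7 kcal/mol with zero-point energy. Zero-point energy is what vibrations hold even at absolute zero; where two molecules join, part of their translation and rotation turns into new vibrations, which add to the product side's zero-point energy. Whatever the class, over 22,029 computed steps in which two molecules become one, the largest with 28 non-hydrogen atoms, the middle one of the corrections is +4.5 kcal/mol; four in five stay between +3.4 kcal/mol and +5.6 kcal/mol; for a similar step of a class not counted here: add 4.5 kcal/mol to its electronic reaction energy; margin 1.1 kcal/mol. That count is mostly of cycloadditions, though, and a whole class of any kind can lie outside its margin. Within the class, over 66 counted steps, the correction has its median at +4.1 kcal/mol; +3.7 kcal/mol to +5.3 kcal/mol holds four of five; this step's own correction lies at the upper end of that range. The class's rule gives a further step's reaction energy with zero-point energy as its electronic reaction energy plus 4.1 kcal/mol, give or take 1.2 kcal/mol, as far as that range reaches from the median; it is the correction's spread that the margin measures: how accurate the reaction energy is at this level is another matter. Worked on this step, the rule by the count of molecules gives -52.5 kcal/mol; computed: -51.7 kcal/mol; 0.8 kcal/mol apart, inside the count's margin of 1.1 kcal/mol. The class's rule, worked likewise: -57.0 kcal/mol plus 4.1 kcal/mol gives -52.9 kcal/mol, 1.2 kcal/mol from the computed -51.7 kcal/mol, inside the class's margin of 1.2 kcal/mol; on this step the rule by the count of molecules is the closer of the two.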